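Here is my structure: `CCN(C(=O)CCn1c2ccc(F)cc2n[c:2]1[C@@H:3]1[CH2:1][N:4](C(C)=O)[CH2:5][CH2:6][CH2:7]1)C1CCCCC1`. I start at the far end, at the cyclohexyl and ethyl groups on the amide nitrogen. The amide carbonyl opens a propanamide chain. That chain ends on a benzimidazole nitrogen. A fluorine sits on the benzene ring of the benzimidazole. I step across to C2, the carbon between the benzimidazole nitrogens. C2 is bonded to C3. C3 sits in a piperidine ring, and I read the moving part off it: C3-C1-N4-C5-C6-C7. N4 carries an acetyl group. No bond forms or breaks: this is a piperidine ring moving out of its chair. The acetyl group and the benzimidazole ride along on that ring. The origin of structures and energies is OrbMol v2 (a neural network potential).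

The forecaster began with the acetyl group on N4, which it took to keep that corner of the ring nearly planar and to soften the torsions about N4. It therefore started from cyclohexane and lowered both the barrier and the end point. It saw that C2 had only the axial hydrogen on C6 as a real syn-axial partner, as N4 held no axial substituent. It judged the strain in the starting chair modest, and it thought twisting would release part of it by moving C2 to a pseudo-equatorial position. Against this it set the aromatic group and its propanamide chain, which had to stay clear of C1 and the acetyl group. It also reckoned that contacts between the folded side chain and the ring might be partly lost, at a small cost. It settled on a barrier somewhat under that of cyclohexane and a twist-boat well above the start.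

Now I turn to the calculation. In the chair, C2 on C3 is axial. A chair stands at the start and a boat-like form at the end. The total pucker of the ring reads 0.56 Å at the top of the barrier, against 0.56 Å in the chair and 0.76 Å in the boat-like form. At the top of the barrier the angle sum at N4 comes to 360°; it is about 355° in the chair and about 360° in the boat-like form. The measure is gas-phase electronic energy, from the starting minimum. That gives a barrier of 7.3 kcal/mol. The path started from a single starting conformer. On the barrier the forecaster offered 9.5 kcal/mol, which is 2.2 kcal/mol too high. The step ends 2.9 kcal/mol above its start. The forecast of 4.0 kcal/mol for end minus start lay 1.1 kcal/mol too high. I note a barrier of 4.4 kcal/mol for the way back. The potential was built to copy ωB97M-V/def2-TZVPD. A chair with an axial group need not be the lower of the ring's two chairs. Other ways out of this chair, and the other chair, were not computed.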